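`CC[C:9]#[N+:7][CH2-:8].Cl[C:4]#[CH:5]>>CC[C:9]1=[N:7][CH2:8][CH:5]=[C:4]1Cl`

`CC[C:9]#[N+:7][CH2-:8].CC[C:4]#[CH:5]>>CC[C:9]1=[N:7][CH2:8][CH:5]=[C:4]1CC`

Each of the two reactions drawn here, read from left to right, is a 1,3-dipolar cycloaddition of a nitrile ylide to an alkyne.

The single change between the two structures is the group on C4: a chlorine atom in the chloro member, an ethyl group in the ethyl member. The nitrile ylide is the same molecule in both. Its C9 carries an ethyl group and a triple bond to the positively charged N7, and N7 is bonded to C8, the negatively charged methylene end. The partner is a terminal alkyne, with C4 triple-bonded to C5 and a hydrogen on C5. In each member C9-C4 forms and C8-C5 forms, and no bond breaks. The varied group sits directly on C4, an atom that gains a bond. Each product is a five-membered ring running C9, N7, C8, C5, C4, with a methylene at C8. The alkyne's triple bond is a double bond there, as is the ylide's carbon-nitrogen triple bond.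

At 1.0 kcal/mol or less a gap counts as too close to call; no structure is optimised anew in the solvent model: the geometries are the gas-phase ones; both members' barriers are counted from the separated molecules; electronic energy and the level B3LYP-D3(BJ)/def2-SVP apply to every barrier here.

In the gas phase the barrier is 3.9 kcal/mol for the chloro member and 6.1 kcal/mol for the ethyl member, a gap of 2.2 kcal/mol with the chloro member as the lower.

In a conductor-like polarizable continuum model of toluene, the chloro member has a barrier of 4.4 kcal/mol and the ethyl member one of 7.1 kcal/mol: the chloro member has the lower barrier, by 2.7 kcal/mol.

The change from the gas phase to the conductor-like model of toluene moves the chloro member's barrier by +0.5 kcal/mol and the ethyl member's by +1.0 kcal/mol; the gap between the two, counted as the ethyl member's barrier less the chloro member's, changes from +2.2 kcal/mol to +2.7 kcal/mol, by 0.5 kcal/mol.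

Among 242 counted pairs that 245 reactions of the class form, a barrier's move has a median size of 1.0 kcal/mol, a gap's move one of 0.2 kcal/mol, and eight of ten gaps move by no more than 0.5 kcal/mol; of the 167 pairs whose gap is called in the gas phase, the order in the conductor-like model of toluene is the same in 159, the reverse in none and too close to call in 8; the class's count takes in this pair too.

Where a further pair of the class comes in, carry the gap over from the gas phase to the conductor-like model of toluene unchanged and allow 0.5 kcal/mol, which covers eight cases of ten; the barriers themselves move at least twice as far: 1.0 kcal/mol in the median against 0.2 kcal/mol; these numbers are on the change of medium alone, not on how true the continuum model is.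

Here the gap moves by 0.5 kcal/mol, which is within the allowance of 0.5 kcal/mol; and the order stands: the lower barrier is the chloro member's in the gas phase and in the conductor-like model of toluene.

How often such an estimate holds was counted on some computed cases of the class; for further cases it may hold less often.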